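Which groups sit on or next to the reacting atoms of `C1COC([C:6](/[CH:1]=[CH:7]\[CH3:3])=[O:8])O1>>C1COC(/[C:6](=[CH:1]/[CH:7]=[CH2:3])[OH:8])O1`?

As drawn, from left to right, this step is a [1,5] sigmatropic shift of hydrogen from a methyl group, cis to the carbonyl group, to the oxygen of an enone or enal, giving a dienol.

What does the reactant carry at those atoms? In `[CH3:3]/[CH:7]=[CH:1]\[C:6](=[O:8])C1OCCO1`, C6 is the carbonyl carbon, doubly bonded to O8 and singly bonded to C1. The molecule also holds a saturated five-membered ring with two oxygen atoms. The ring carbon between those two oxygens is the third neighbour of C6 and bears one hydrogen. C1 and C7 are joined by the double bond, and each bears one hydrogen. C7 also bears C3, the methyl carbon, with H3 among its three hydrogens. As drawn, C3 and C6 stand cis across that double bond.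

Which bonds change between the two sides? H3-C3 breaks and H3-O8 forms. C7-C1 drops to a single bond, and C3-C7 rises to a double bond. C1-C6 rises to a double bond, and C6-O8 drops to a single bond.

What is new in the product? In `[CH2:3]=[CH:7]/[CH:1]=[C:6](\[OH:8])C1OCCO1`, O8 bears the former H3 as a hydroxyl group, and C3 is a methylene end with two hydrogens.

In this class one molecule passes through the saddle point; its barriers here are measured from the reactant at its lowest located minimum, at B3LYP-D3(BJ)/def2-SVP, on that level's own geometries and harmonic frequencies, the gas ideal at 1 atm, 298.15 K. To the electronic barrier are added the changes in zero-point energy and thermal enthalpy and the entropy term, which is minus the temperature times the change in entropy. For this step the calculation gives 27.2 kcal/mol in electronic energy and 25.9 kcal/mol in free energy: its correction is -1.3 kcal/mol. Over 225 counted steps of the class: a median correction of -1.6 kcal/mol, -2.0 kcal/mol to -1.2 kcal/mol for four in five; this step's correction lies inside that range. A margin of 0.4 kcal/mol around the electronic barrier less 1.6 kcal/mol took in at least four in five of these steps: keep it for a further step. Applied here the rule yields 25.6 kcal/mol, the calculation 25.9 kcal/mol; that leaves 0.3 kcal/mol, which is inside the margin.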